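`CC[C:2]#[N+:1][O-:9].O=C/[CH:3]=[CH:4]/c1ccco1`

Let me read the drawing. The nitrile oxide `CC[C:2]#[N+:1][O-:9]` meets an enal in both members. In the enal, C3 carries the aldehyde group and C4 carries the group that varies. In one member that group is 2-furyl, in `O=C/[CH:3]=[CH:4]/c1ccco1`. In the other it is trifluoromethyl, in `O=C/[CH:3]=[CH:4]/C(F)(F)F`. Two bonds form: C2-C4 and O9-C3. The change sits directly on C4, an atom that gains a bond. The aldehyde group on C3 stays the same in both. The drawn product ring has five atoms: C2, N1, O9, C3 and C4.

What would one expect from these structures? The forecaster reasoned that the trifluoromethyl group should drain electron density from the double bond. It reasoned that C4 would become more electrophilic where C2 must attack. The forecaster thought that this group would add no conjugation to be broken. The forecaster reasoned that the 2-furyl group would do the opposite. It argued that a conjugated furan ring would soften the electrophilicity at C4. It thought that the same conjugation would stabilize the reactant. The forecaster expected the trifluoromethyl member to have the lower barrier. It guessed a size for the gap too.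

Energies are given in electronic energy at ωB97M-V/def2-TZVP//B3LYP-D3(BJ)/def2-SVP in the gas phase, unless something else is named, and a barrier is counted from the separated molecules. The direction comes first. The blind forecast that the trifluoromethyl member would have the lower barrier holds: the barrier in electronic energy above the separated molecules at ωB97M-V/def2-TZVP//B3LYP-D3(BJ)/def2-SVP in the gas phase for the trifluoromethyl member, 8.0 kcal/mol, is lower than that for the 2-furyl member, 12.3 kcal/mol. Now the size of the gap: the blind forecast of 3.0 kcal/mol for the gap by which the trifluoromethyl member would lie below the other, both barriers taken in electronic energy above the separated molecules at ωB97M-V/def2-TZVP//B3LYP-D3(BJ)/def2-SVP in the gas phase, came out 1.3 kcal/mol too small, which counts as a hit. In the calculation, the barrier in electronic energy above the separated molecules at ωB97M-V/def2-TZVP//B3LYP-D3(BJ)/def2-SVP in the gas phase of the 2-furyl member lies 4.3 kcal/mol above that of the trifluoromethyl member.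

Now each transition state, one bond at a time. I start at C4, where the group sits. The bond there is C2-C4. By bond order is meant the Wiberg bond order in the IAO basis, at B3LYP-D3(BJ)/def2-SVP. In the optimised structures, the share of its change in bond order that C2-C4 has made at the transition state of the 2-furyl member, 39%, is larger than that at the transition state of the trifluoromethyl member, 33%. Now the length of that bond. C2-C4 at the transition state of the 2-furyl member, 2.07 Å, is shorter than that bond at the transition state of the trifluoromethyl member, 2.17 Å.

I move to the other new bond, O9-C3, at the carbon with the aldehyde group. The share of its change in bond order that O9-C3 has made at the transition state of the trifluoromethyl member, 22%, and that at the transition state of the 2-furyl member, 25%, are about the same. Its length comes next. O9-C3 at the transition state of the 2-furyl member, 2.27 Å, is shorter than that bond at the transition state of the trifluoromethyl member, 2.31 Å.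

Where do the two saddle points sit on the path? The transition state is early in both members.

At the end of the step stands the closed ring, `CCC1=NO[C@@H](C=O)[C@@H]1c1ccco1` for the 2-furyl member and `CCC1=NO[C@H](C=O)[C@H]1C(F)(F)F` for the trifluoromethyl member. The reaction energy in electronic energy between the separate, relaxed molecules of the two sides at ωB97M-V/def2-TZVP//B3LYP-D3(BJ)/def2-SVP in the gas phase for the 2-furyl member, -41.2 kcal/mol, is higher than that for the trifluoromethyl member, -48.6 kcal/mol.

I take the two barriers once more. The barrier in electronic energy above the separated molecules at B3LYP-D3(BJ)/def2-SVP in the gas phase for the 2-furyl member, 8.3 kcal/mol, is higher than that for the trifluoromethyl member, 2.1 kcal/mol.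

Does the C2-C4 distance at the transition state go along with the barrier here?

In this pair the lower barrier in electronic energy above the separated molecules at ωB97M-V/def2-TZVP//B3LYP-D3(BJ)/def2-SVP in the gas phase goes with the longer C2-C4 distance at the transition state.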